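Which groups sit on or next to the reacting atoms in `C[O:9][C:7][O:6]C.O=C1OC[CH:8]=[CH:1]1>>C[O:9][C@@:7]1([O:6]C)[C@H:1]2C(=O)OC[C@@H:8]12`?

The step drawn here, read from left to right, is an addition of a singlet carbene to an alkene (cyclopropanation).

Two molecules stand on the left. The first is dimethoxycarbene: its carbene carbon, C7, carries two methoxy groups, one through O9 and one through O6, and bears no hydrogen. The second is an unsaturated five-membered lactone. Its ring double bond joins C1 and C8, and each of these two carbons bears one hydrogen. C1 is bonded to the carbonyl carbon of the lactone. C8 is bonded to the ring methylene carbon, and that carbon is bonded to the ring oxygen.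

Which bonds are new on the product side, and which are gone? C7-C1 forms, and C7-C8 forms. C1-C8 drops to a single bond. No sigma bond drawn on the left is gone from the right.

What molecule stands on the right? It is a single bicyclic molecule, in which a three-membered ring shares one edge with the five-membered lactone ring.

What sits at the new ring's atoms? C7 bears two methoxy groups and is bonded to C1 and C8. C1 bears the carbonyl carbon and one hydrogen, and C8 bears the methylene carbon and one hydrogen.

By reaction energy is meant the difference between the separate, relaxed molecules of the two sides; one set of geometries, optimised at B3LYP-D3(BJ)/def2-SVP, serves both levels; electronic energies in the gas phase are used throughout.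

The reaction energy of this step is -38.5 kcal/mol at M06-2X/def2-TZVP, -36.0 kcal/mol at ωB97M-V/def2-TZVP; that is a shift of +2.5 kcal/mol.

For this class (134 counted steps), shifts run from +2.3 kcal/mol to +3.4 kcal/mol in eight cases of ten, with a median of +2.9 kcal/mol; this step, one of those counted, lies inside that span.

With a further step of this class in hand, the estimate of the reaction energy at ωB97M-V/def2-TZVP is the value at M06-2X/def2-TZVP plus 2.9 kcal/mol; the margin is 0.6 kcal/mol (how far the span above reaches from its median); the margin is on the shift between the two levels alone, not on how accurate either level is.

This step by the rule: -38.5 kcal/mol plus 2.9 kcal/mol comes to -35.6 kcal/mol, where ωB97M-V/def2-TZVP gives -36.0 kcal/mol, 0.4 kcal/mol away, inside the margin.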